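As drawn, `C[N+:1](C)([CH2:7][CH3:4])[CH-:8][c:2]1cccc(F)c1>>[CH2:4]=[CH2:7].C[N:1](C)[CH2:8][c:2]1cccc(F)c1` places two methyl groups, an ethyl group and the negatively charged C8 on the positively charged N1. The step drawn here, read from left to right, is an alpha',beta elimination of a free ammonium ylide over five centres, the ylide carbon taking the beta hydrogen, giving an alkene and a tertiary amine. The reactant `[CH3:4][CH2:7][N+:1](C)(C)[CH-:8][c:2]1cccc(F)c1` is one molecule, neutral overall. C8 bears one hydrogen and, through C2, a benzene ring with a fluorine atom meta to C2. In the ethyl group, C7 is the methylene carbon bonded to N1, and C4 is the methyl end, which holds H4 among its three hydrogens. The product side has two molecules, and neither carries a formal charge. The first, `[CH2:4]=[CH2:7]`, is ethene, built from C4 and C7, each bearing two hydrogens. The second, `C[N:1](C)[CH2:8][c:2]1cccc(F)c1`, is the tertiary amine, in which N1 has three neighbours and C8 is a methylene carbon with the former H4 as its second hydrogen. In the new bond H4-C8, the hydrogen H4 is attached to the carbon that carried the negative charge. The bond H4-C4 to the methyl end is gone, and so is C7-N1 to the charged nitrogen. C4-C7 rises to a double bond. For both reaction energies the reactant side's energy is taken off the product side's: a difference between the separate, relaxed molecules of the two sides; in this class one molecule becomes two; the level is B3LYP-D3(BJ)/def2-SVP in the gas phase, for geometries and harmonic frequencies too. In electronic energy the reaction energy is -25.3 kcal/mol, with zero-point energy -28.7 kcal/mol: this step's correction comes to -3.4 kcal/mol. Zero-point energy is what vibrations hold even at absolute zero; where one molecule splits, some of its vibrations turn into translation and rotation of the two parts, which takes from the product side's zero-point energy. Taking every class together, over 8,144 computed steps in which one molecule becomes two, none larger than 24 non-hydrogen atoms, the middle one of the corrections is -3.8 kcal/mol; four in five stay between -5.0 kcal/mol and -2.4 kcal/mol; for a step whose class is not counted, that gives: electronic reaction energy less 3.8 kcal/mol, margin 1.4 kcal/mol. Among 34 counted steps of this class the median correction is -3.4 kcal/mol; -3.7 kcal/mol to -3.0 kcal/mol holds four in five; this step's own correction lies inside that range. The reaction energy with zero-point energy of a further step of this class is estimated by its electronic reaction energy less 3.4 kcal/mol, the margin being 0.4 kcal/mol, that range's farthest reach from its median; the margins told here describe the correction's spread, not the reaction energy's accuracy. On this step the coarser rule gives -29.1 kcal/mol against -28.7 kcal/mol computed: 0.4 kcal/mol apart, inside the coarser rule's margin of 1.4 kcal/mol. The class's rule on this step: -25.3 kcal/mol less 3.4 kcal/mol gives -28.7 kcal/mol, which is the computed value to the tenth; the nearer estimate is the class's.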